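Which bonds change in `C/[CH:9]=[CH:2]/[CH-:6][N+:3]#[C:5]c1ccccc1Cl>>C[C@@H:9]1[CH:2]=[CH:6][N:3]=[C:5]1c1ccccc1Cl`, and where does the barrier of this step stand among its like? C5 carries an ortho-chlorophenyl group and is joined to N3 by a triple bond; C9, the outer end of the alkene, carries a methyl group and one hydrogen; C6 bears one hydrogen and the formal negative charge, and N3 bears the formal positive charge. The step drawn here, read from left to right, is a 1,5-electrocyclisation of a C-vinyl nitrile ylide. The reacting chain of the reactant runs C9, C2, C6, N3, C5, with the alkene C2-C9 drawn trans at one end and the aryl-bearing C5 at the other. The two ends of that chain join: C5-C9 forms as the one new bond. C2-C9 drops to a single bond and C6-C2 rises to a double bond, and C5-N3, drawn triple in the reactant, is drawn double in the product. The product `C[C@@H:9]1[CH:2]=[CH:6][N:3]=[C:5]1c1ccccc1Cl` is a neutral five-membered ring with one nitrogen atom. C9 is now a stereocentre with its methyl group and one hydrogen, and the ortho-chlorophenyl group stands on C5, the carbon of the ring's carbon-nitrogen double bond. Counted from the reactant at its lowest located minimum: electronic energies, gas phase, geometries from B3LYP-D3(BJ)/def2-SVP throughout. This step's barrier is 12.7 kcal/mol at B3LYP-D3(BJ)/def2-SVP and 11.6 kcal/mol at B3LYP-D3(BJ)/def2-TZVP: it moves by -1.1 kcal/mol. In its class 145 steps are computed alike, median move -0.6 kcal/mol; between -1.0 kcal/mol and -0.4 kcal/mol fall eight of ten moves: this step lies under the lower end of that span. The barrier at B3LYP-D3(BJ)/def2-SVP with the class's median added came within 0.4 kcal/mol of the barrier at B3LYP-D3(BJ)/def2-TZVP in eight of ten or more of these steps: allow for as much on a next step of the class. Taken as it is, this step's barrier at B3LYP-D3(BJ)/def2-SVP misses the one at B3LYP-D3(BJ)/def2-TZVP by 1.1 kcal/mol; the sum comes to 12.1 kcal/mol with the median, 0.5 kcal/mol away: outside the allowance. This step is itself among the 145 steps counted.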